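`Fc1ccc([CH2:1]/[CH:2]=[CH:6]\[CH:9]=[CH:4]/[CH:10]=[CH2:5])cc1>>Fc1ccc(/[CH:1]=[CH:2]/[CH:6]=[CH:9]\[CH:4]=[CH:10]/[CH3:5])cc1`

`c1coc([CH2:1]/[CH:2]=[CH:6]\[CH:9]=[CH:4]/[CH:10]=[CH2:5])n1>>c1coc(/[CH:1]=[CH:2]/[CH:6]=[CH:9]\[CH:4]=[CH:10]/[CH3:5])n1`

The two reactions shown share their class: either one, taken from left to right as drawn, is a [1,7]-sigmatropic hydrogen shift.

Same in both members: an open chain of seven carbons, in the order C1, C2, C6, C9, C4, C10, C5, with the former H1 as the one hydrogen whose bonds change. On the left-hand side of each reaction the chain is a triene: C5 is a terminal methylene, and C1 is a saturated carbon carrying H1. On the right-hand side the chain is a triene as well, but C5 is a methyl end carrying the former H1, and C1 is an alkene carbon. The right-hand side has the H1-C5 bond, which the left-hand side lacks, and the H1-C1 bond is gone. C1-C2, C6-C9 and C4-C10 each rise to a double bond; C2-C6, C9-C4 and C10-C5 each drop to a single bond.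

The one thing changed is the group on C1. The 4-fluorophenyl member carries a six-membered carbon ring with fluorine opposite the point of attachment. The oxazol-2-yl member carries a five-membered ring holding oxygen and nitrogen, attached through the carbon between them. On both sides of both reactions the group is bonded directly to C1, an atom whose bonds change, at the opposite end of the chain from C5.

Both reaction energies are defined alike: the difference between the reactant and the product, each at its lowest located minimum, with the left-hand side subtracted; neither the kind of energy nor the medium changes: each number is an electronic reaction energy in the gas phase; the same structures, those optimised at B3LYP-D3(BJ)/def2-SVP, are used at both levels; lower means further towards the negative; at 1.0 kcal/mol or less apart, two reaction energies are too close to call.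

For the reaction energy at B3LYP/def2-SVP the calculation returns -8.7 kcal/mol for the 4-fluorophenyl member and -10.2 kcal/mol for the oxazol-2-yl member; the difference comes to 1.5 kcal/mol, and the lower value belongs to the oxazol-2-yl member.

Taken at B3LYP-D3(BJ)/def2-SVP, the reaction energy is -7.8 kcal/mol in the 4-fluorophenyl member's case and -9.0 kcal/mol in the oxazol-2-yl member's, so that the oxazol-2-yl member lies 1.2 kcal/mol lower.

The difference, the oxazol-2-yl member's reaction energy less the 4-fluorophenyl member's, is what a formal exchange would cost or give: the oxazol-2-yl member's reaction forwards together with the 4-fluorophenyl member's backwards.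

Between B3LYP/def2-SVP and B3LYP-D3(BJ)/def2-SVP the shifts in reaction energy are +0.9 kcal/mol for the 4-fluorophenyl member, +1.2 kcal/mol for the oxazol-2-yl member; the difference was -1.5 kcal/mol and becomes -1.2 kcal/mol: a change of 0.3 kcal/mol.

From 66 reactions of this class 164 pairs were formed and counted: this change of level shifts a reaction energy by 1.1 kcal/mol and the difference within a pair by 0.3 kcal/mol, median sizes; in eight pairs out of ten the difference changes by at most 0.7 kcal/mol; a lower member can be named at B3LYP/def2-SVP in 92 pairs: at B3LYP-D3(BJ)/def2-SVP the same member is lower in 82, the other in none, and the call is too close in 10; this pair was itself counted.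

In the case of one more pair from this class, take the difference at B3LYP-D3(BJ)/def2-SVP to be its value at B3LYP/def2-SVP: within 0.7 kcal/mol of that value eight times out of ten; the ranking is kept in 82 of 92 ranked pairs; single reaction energies are shifted at least twice as much, 1.1 kcal/mol against 0.3 kcal/mol in the median; the 0.7 kcal/mol reflects how the differences scatter, not how accurate either level is.

For this pair the rule is off by 0.3 kcal/mol, a miss within the 0.7 kcal/mol that covers eight pairs in ten; and the oxazol-2-yl member keeps the lower reaction energy from B3LYP/def2-SVP to B3LYP-D3(BJ)/def2-SVP.

How often such an estimate holds was counted on some computed cases of the class; for further cases it may hold less often.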